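On the azide `C[N:5]=[N+:8]=[N-:6]`, N5 carries the methyl group, N8 is the middle nitrogen with the formal plus charge, and N6 is the bare end nitrogen with the formal minus charge. On the alkyne `COC(OC)[C:2]#[CH:9]`, C9 is the end carbon and carries a hydrogen, while C2 carries a carbon with two methoxy groups on it. Drawn as one line, the step is `C[N:5]=[N+:8]=[N-:6].COC(OC)[C:2]#[CH:9]>>COC(OC)[c:2]1[n:6][n:8][n:5](C)[cH:9]1`.

The step drawn here, read from left to right, is a 1,3-dipolar cycloaddition of an azide to an alkyne.

Two bonds form: N5-C9 ties the methyl-bearing nitrogen to the end carbon, and N6-C2 ties the bare nitrogen to the carbon that holds the methoxy-bearing group. N8 stays between N5 and N6, and it is the one nitrogen that takes on no new partner. The product is a ring of five atoms, three nitrogens and two carbons. In it the methyl-bearing nitrogen stands next to the ring carbon with the hydrogen, and the carbon with the two methoxy groups hangs on C2, next to N6. For a chemist planning this step, what is open is how the two new bonds come in and how high the climb is.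

To read the path, the level is B3LYP-D3(BJ)/def2-SVP in the gas phase, the energies are given in electronic energy and a barrier is counted from the complex of the two partners, unless something else is named. The bond orders are of Wiberg's kind, in the IAO basis.

Now take the pairs N5 with C9 and N6 with C2 on the computed path: 2% into the stretch of the path in which the bonds change, the electronic energy at B3LYP-D3(BJ)/def2-SVP in the gas phase stands at 15.1 kcal/mol above the complex of the two partners; N5-C9 is 2.46 Å long (bond order 0.08), N6-C2 is 2.54 Å long (0.06).

Where does the transition state lie? 31% of the stretch of the path in which the bonds change lies before the transition state. The top of the climb carries a barrier of 21.1 kcal/mol at B3LYP-D3(BJ)/def2-SVP in the gas phase, in electronic energy, above the complex of the two partners. The same structure carries a barrier of 23.8 kcal/mol at ωB97M-V/def2-TZVP//B3LYP-D3(BJ)/def2-SVP in the gas phase, in electronic energy, above the complex of the two partners.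

How far have N5-C9 and N6-C2 come at that transition state? At the transition state the two forming bonds stand, on average, at 22% of their change in bond order; under 40% counts as early and over 60% as late, so it is early; the per cent of the stretch measures something else, the place on the way.

Do N5-C9 and N6-C2 change together or one after the other? Along the path N5-C9 and N6-C2 change together.

Which of the two has come further at the transition state? N5-C9 and N6-C2 are about equally far along at the transition state.

For the midpoint of each change, N5-C9 is half changed at 56% of the stretch of the path in which the bonds change, and N6-C2 is half changed at 56% of that stretch.

Back to the pairs N5 with C9 and N6 with C2: 75% into the stretch of the path in which the bonds change, the electronic energy at B3LYP-D3(BJ)/def2-SVP in the gas phase stands at 15.6 kcal/mol below the complex of the two partners; N5-C9 is 1.70 Å long (bond order 0.91), N6-C2 is 1.66 Å long (0.95).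

Note that, the point at 75% of that stretch is not the path's end: its energy stands 55.4 kcal/mol above the minimum at the product end of the path. The whole step comes out with a -71.0 kcal/mol reaction energy at B3LYP-D3(BJ)/def2-SVP in the gas phase, in electronic energy, between the minima at the two ends of the path.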